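The reaction as drawn is `Fc1c(F)c(F)c([C:3]#[N+:6][CH2-:7])c(F)c1F.CCN(C)[C:1]#[N:2]>>CCN(C)[C:1]1=[N:2][CH2:7][N:6]=[C:3]1c1c(F)c(F)c(F)c(F)c1F`. C3 carries a phenyl ring with five fluorine atoms and is joined through N6 to C7, a methylene end with two hydrogens. C1 carries a nitrogen with an ethyl and a methyl group, and it is joined to N2 by a triple bond. As drawn, from left to right, this step is a 1,3-dipolar cycloaddition of a nitrile ylide to a cyano group. Partner A is `[CH2-:7][N+:6]#[C:3]c1c(F)c(F)c(F)c(F)c1F`, which bears C3, N6 and C7, and partner B is `CCN(C)[C:1]#[N:2]`, which bears C1 and N2.

Two bonds form, C3-C1 and C7-N2. C1-N2 and C3-N6, drawn triple on the left, are drawn double on the right. The product holds a five-membered ring with two nitrogen atoms in it. Several questions stay open at this point. How long are the new bonds at the saddle point, and which of them has come further? Which partner gives electrons? How high is the barrier, and where does the step end?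

The optimised saddle point has lengths of 2.41 Å for C3-C1 and 2.25 Å for C7-N2 at the transition state. The ring of the product then has C3-C1 measuring 1.51 Å at the product end of the path and C7-N2 measuring 1.44 Å. A second measure of progress comes from the electrons shared in each bond: by bond order is meant the Wiberg bond order in the IAO basis, by charge the IAO charge, at B3LYP-D3(BJ)/def2-SVP. The new bonds appear at the saddle point with C3-C1 with a bond order of 0.22 at the transition state and C7-N2 with a bond order of 0.23. Beside them stand C1-N2 with a bond order of 2.46 and C7-N6 with a bond order of 1.54. C7-N2 and C3-C1 are about equally far along at the transition state, with a synchronicity of 0.99 at the transition state. On average the two forming bonds stand at 22% of their change in bond order at the transition state. The saddle point is early, and the path has a single stage.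

As to the electrons, partner A has given up 0.10 e of charge at the transition state, and partner B has taken up 0.10 e of charge at the transition state. The separated partners can also be compared by their frontier orbitals: the gap from the HOMO of partner B to the LUMO of partner A at B3LYP-D3(BJ)/def2-SVP, 4.4 eV, is smaller than the gap from the HOMO of partner A to the LUMO of partner B at B3LYP-D3(BJ)/def2-SVP, 6.8 eV.

The energy comes in at this stage. Unless something else is named, barriers are counted from the separated molecules and given in electronic energy, in the gas phase, at ωB97X-D/def2-TZVP//B3LYP-D3(BJ)/def2-SVP. The calculation gives a barrier that comes to 9.2 kcal/mol in electronic energy above the separated molecules at ωB97X-D/def2-TZVP//B3LYP-D3(BJ)/def2-SVP in the gas phase. What does bending the partners into shape cost, and what does their contact return? The 12.4 kcal/mol of electronic energy to distort partner A, the 8.5 kcal/mol of electronic energy to distort partner B and the electronic interaction energy of -15.8 kcal/mol between them add up to the barrier of 5.1 kcal/mol in electronic energy above the separated molecules at B3LYP-D3(BJ)/def2-SVP in the gas phase. The step closes with a reaction energy that comes to -70.3 kcal/mol in electronic energy between the separate, relaxed molecules of the two sides at ωB97X-D/def2-TZVP//B3LYP-D3(BJ)/def2-SVP in the gas phase.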